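What separates the two reacting carbons at the transition state of this step, and how high is its barrier? The step as drawn is `C(N)(=N[C@H]1[C@H](O)[C@@H](NC(=O)C)NC[CH:2]1)N.O(C([CH:9]=[CH2:1])=O)C>>CC(N[C@H]1NC[C@@H:2]([C@H]([C@@H]1O)N=C(N)N)[CH2:1][CH:9]C(OC)=O)=O`. The drawing shows an addition of a carbon radical to an alkene that carries an acceptor group.

The substrate is a six-membered ring with one ring nitrogen, and C2 is the ring carbon that carries the unpaired electron and one hydrogen. One ring neighbour of C2 is a methylene group bonded to the ring nitrogen; the other bears the guanidine group. The hydroxyl group and the acetamide group stand on the next two ring carbons. In the methyl acrylate, C1 is the terminal methylene carbon of the alkene, and its partner C9 bears the ester group. The ester group therefore sits on the neighbour of the carbon that C2 meets. One bond forms, C2-C1. C1-C9 becomes single. In the product the unpaired electron stands on C9, next to the ester group.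

How long are these two bonds at the transition state, set beside the reactant and the product? The alkene shows C1-C9 of length 1.32 Å at the reactant end of the path. The two reacting carbons stand apart with C2-C1 at 2.32 Å at the saddle point, beside C1-C9 measuring 1.35 Å at the saddle. The product picture has C2-C1 at 1.54 Å at the path's product end, with C1-C9 at 1.48 Å at the path's end.

How high is the energy of that saddle point, and where does the step finish? For the energies, barriers count from the two partners' complex, in gas-phase electronic energy. The origin of both energies and geometries is OrbMol v2, a neural network potential. The addition has a 4.7 kcal/mol barrier. Next comes a -29.3 kcal/mol reaction energy, between the two end minima. A single conformer and arrangement of the partners was followed, and a lower one is not ruled out. The potential aims to copy ωB97M-V in def2-TZVPD.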